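Drawn in full, the case is `CC(=O)N(C)c1ccc[c:3]([O:8][C:2](C)=[S:9])c1>>CC(=O)N(C)c1ccc[c:3]([S:9][C:2](C)=[O:8])c1`. In the reactant, the ring carbon C3 carries O8, and O8 is bonded to C2, which holds a methyl group and a double bond to S9. The other substituent on the benzene ring stands meta to C3: a nitrogen bearing a methyl group and an acetyl group. In the product, S9 sits on C3, and C2 holds the methyl group and a double bond to O8.

The step drawn here, read from left to right, is a 1,3 shift of an aryl group from oxygen to sulfur in O-aryl thiono compounds.

The drawing names the changes. C3-S9 forms and C3-O8 breaks, while O8-C2 rises to a double bond and C2-S9 drops to a single bond. What it leaves open is best put as questions. How long are the forming and breaking bonds at the saddle point? How far has each travelled along its change? Where between reactant and product does that point lie? Which of the two heteroatoms gives up electron density on the way there?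

The bond orders are of Wiberg's kind, in the IAO basis and the charges are IAO charges, at B3LYP-D3(BJ)/def2-SVP. The optimised transition state has C3-S9 at 2.29 Å and C3-O8 at 1.86 Å at the transition state. The ends of the path give the scale, with a C3-O8 distance of 1.39 Å at the reactant end of the path and a C3-S9 distance of 1.78 Å at the product end of the path. C3-O8 has covered 54% of the way to its product bond order at the transition state, and C3-S9 has covered 52% of the way to its product bond order. C3-O8 and C3-S9 are about equally far along at the transition state. The calculation assigns this structure a synchronicity of 0.98 at the transition state. The saddle point is central, and the path has a single stage.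

Around C2, the same structure carries an O8-C2 bond order of 1.49 at the transition state and a C2-S9 bond order of 1.38. Turning to the heteroatoms, the sulfur end shows a charge of -0.14 e on S9 at the reactant end of the path and a charge of -0.04 e on S9 at the transition state. The oxygen end shows a charge of -0.28 e on O8 at the reactant end of the path and a charge of -0.35 e on O8 at the transition state.

All of this describes one computed path of one molecule. Two questions remain: how high is the climb, and where does the step end? The setting, unless another is named: free energy (harmonic, 1 M), ωB97M-V/def2-TZVP//B3LYP-D3(BJ)/def2-SVP, the gas phase, with a barrier measured from the reactant at its lowest located minimum. The climb comes out as a barrier of 41.7 kcal/mol at ωB97M-V/def2-TZVP//B3LYP-D3(BJ)/def2-SVP in the gas phase, in free energy (harmonic, 1 M), above the reactant at its lowest located minimum. The step closes with a reaction energy of -12.5 kcal/mol at ωB97M-V/def2-TZVP//B3LYP-D3(BJ)/def2-SVP in the gas phase, in free energy (harmonic, 1 M), between the reactant and the product, each at its lowest located minimum.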